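`Cl/[CH:9]=[CH:6]/[CH2:8][SiH3:1]`

Take the step as drawn, and note the silyl group on C8 at one end of the chain and the chlorine on C9 at the other: `Cl/[CH:9]=[CH:6]/[CH2:8][SiH3:1]>>Cl[C@@H:9]([SiH3:1])[CH:6]=[CH2:8]`. The step drawn here, read from left to right, is a 1,3-silyl shift of an allylsilane. What do you have on the left? You have an open chain of three carbons: C8 bears Si1 and two hydrogens, C6 bears one hydrogen, and C9 bears one hydrogen and the chlorine. C6 and C9 share the double bond, and C8 and the chlorine are drawn trans across it. And on the right? There, C9 is a stereocentre with four different partners: the chlorine, Si1, one hydrogen and C6. Which bonds change? Si1 passes from C8 to C9: Si1-C9 forms and Si1-C8 breaks. C8-C6 rises to a double bond, and C6-C9 drops to a single bond. A reaction energy is the difference between the reactant and the product, each at its lowest located minimum; the geometries come from B3LYP-D3(BJ)/def2-SVP and stay the same at both levels; electronic energies in the gas phase are used throughout. This step's reaction energy is 3.6 kcal/mol at B3LYP/def2-SVP and 2.3 kcal/mol at B3LYP-D3(BJ)/def2-SVP: the reaction energy shifts by -1.3 kcal/mol. Within the class, over 227 counted steps, the median shift is -2.0 kcal/mol and eight of ten fall between -2.8 kcal/mol and -0.7 kcal/mol; this step is among those counted and lies inside that span. As to a further step of the class, the reaction energy at B3LYP-D3(BJ)/def2-SVP is estimated as the one at B3LYP/def2-SVP less 2.0 kcal/mol, allowing 1.3 kcal/mol, that span's farthest reach from its median; that margin is on the change of level alone. This step by the rule: 3.6 kcal/mol less 2.0 kcal/mol comes to 1.6 kcal/mol, against 2.3 kcal/mol at B3LYP-D3(BJ)/def2-SVP; the difference, 0.7 kcal/mol, is inside the margin.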